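`C[C:7]1(C)[CH:9]=[CH:3][CH:2]=[C:5](c2ccc(C#N)cc2)[S:4]1>>C[C:7](C)=[CH:9]/[CH:3]=[CH:2]\[C:5](c1ccc(C#N)cc1)=[S:4]`

`CCO[C:5]1=[CH:2][CH:3]=[CH:9][C:7](C)(C)[S:4]1>>CCO[C:5](/[CH:2]=[CH:3]\[CH:9]=[C:7](C)C)=[S:4]`

The two reactions drawn here belong to one class: read from left to right, each is a six-electron ring opening of a 2H-thiopyran, in which the bond from sulfur to the saturated ring carbon breaks, to an open-chain thiocarbonyl compound with a cis middle double bond.

Both reactions start from the same six-membered ring skeleton and do the same thing to it. Going round the ring, the atoms are S4, C5, C2, C3, C9 and C7, and C7 closes back onto S4. Sulfur is the one heteroatom in the ring. C7 is the saturated carbon and carries two methyl groups, and the two ring double bonds are C2-C5 and C9-C3.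

In the 4-cyanophenyl member and the ethoxy member alike, S4-C7 breaks, and the ring opens there. No new bond forms between atoms that were apart. The bonds along the chain all change their drawn order: S4-C5, C7-C9 and C3-C2 each rise to a double bond, while C9-C3 and C2-C5 each drop to a single bond.

One group differs, and it stands on C5. In the 4-cyanophenyl member, C5 carries a benzene ring with a cyano group at the position opposite its link to C5. In the ethoxy member, C5 carries an oxygen that bears an ethyl group. C5 is not an end of the breaking bond; it sits next to S4, which is, and two of the bonds that change order meet at C5.

Each product is an open chain, with sulfur on C5 at one end and the two methyl groups on C7 at the other.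

One set of geometries, from B3LYP-D3(BJ)/def2-SVP, serves both kinds of energy, and the harmonic frequencies come from there too; the level and the medium stay the same throughout: B3LYP-D3(BJ)/def2-SVP, in the gas phase; for either member a barrier is the height above the reactant at its lowest located minimum; at 1.0 kcal/mol or less a gap counts as too close to call; 298.15 K and 1 atm, ideal gas, are the conditions of the free energies.

The barriers in electronic energy are 23.6 kcal/mol for the 4-cyanophenyl member and 16.4 kcal/mol for the ethoxy member; between the two lies a gap of 7.2 kcal/mol, the ethoxy member being the lower.

The 4-cyanophenyl member's barrier stands at 22.1 kcal/mol and the ethoxy member's at 15.3 kcal/mol in free energy, a gap of 6.8 kcal/mol with the ethoxy member as the lower.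

The barriers move by -1.5 kcal/mol for the 4-cyanophenyl member and by -1.1 kcal/mol for the ethoxy member between electronic energy and free energy; the ethoxy member's barrier less the 4-cyanophenyl member's makes a gap of -7.2 kcal/mol before the change and of -6.8 kcal/mol after, a move of 0.4 kcal/mol.

Across 263 counted pairs of 242 reactions in this class, a single barrier moves by a median of 1.6 kcal/mol, the gap of a pair by a median of 0.2 kcal/mol, signs left aside; eight of ten gaps keep within 0.7 kcal/mol; where the gap is called in electronic energy, in 160 pairs, the order holds in free energy in 150, turns in none and is too close to call in 10; the count holds this pair too.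

When a further pair of the class is taken up, the estimate of the gap in free energy is the gap in electronic energy, to within 0.7 kcal/mol in eight cases of ten; against a gap's 0.2 kcal/mol, a barrier's own median move is 1.6 kcal/mol: twice as much or more; how true the harmonic treatment is lies outside these numbers.

The gap of this pair moves by 0.4 kcal/mol, which lies within the 0.7 kcal/mol of eight in ten; the ethoxy member has the lower barrier in electronic energy and in free energy alike: the order holds.

How often such an estimate holds was counted on some computed cases of the class; for further cases it may hold less often.

Outside that comparison, on the same geometries, the more reliable ωB97M-V/def2-TZVP gives electronic barriers of 31.3 kcal/mol for the 4-cyanophenyl member and 25.4 kcal/mol for the ethoxy member.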